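Start with what is drawn. The reactant `[H]/N=[C:2](\[O:3][CH3:9])[NH:1]OC` has a central carbon, C2, carrying three heteroatom groups: an imine nitrogen with its own hydrogen, a methoxy group attached through O3, and the nitrogen N1. N1 bears the hydrogen H1 and a methoxy group of its own. The methyl carbon of the methoxy group on C2 is C9, and H9 is one of its hydrogens. The products are three: `CON=C=N`, `C=O` and `[H][H]`.

The bookkeeping is quickly done. N1-H1 breaks, C9-H9 breaks and C2-O3 breaks, while H1-H9 forms. C9-O3 rises to a double bond, and N1-C2 rises to a double bond as well. Going round from H1 through N1, C2, O3 and C9 to H9 gives a ring of six reacting atoms.

What would one expect from the drawing alone? The forecaster pictured a cyclic fragmentation in which the hydrogen on N1 would act as a proton and the hydrogen on C9 as a hydride. It reasoned that joining these two hydrogens should be the demanding part, since the new bond between them would appear only once both are on their way out. It thought that the new double bonds would still give back too small a share at that moment, and it thought that the methoxy group on N1 would be of no great help. The forecaster therefore expected a costly step. On the sequence, the forecaster reasoned that C9-H9 should stretch before C2-O3, since the push of electrons from the methyl carbon toward the proton would set the cascade going. It expected the hydrogen motions to come as one stage and the cleavage that frees the carbonyl fragment as a second stage, through a single transition state. The forecaster judged that this transition state would be central.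

Now for the path itself. Two conventions stand for all that comes next: what follows is electronic energy at B3LYP-D3(BJ)/def2-SVP in the gas phase wherever nothing else is named, with each barrier counted from the minimum at the reactant end of the path, and bond orders are Wiberg bond orders in the IAO basis and charges are IAO charges.

Near the reactant end, the thing to look at is the link between C2 and its methoxy oxygen, set beside the two bonds to hydrogen. 3% into the stretch of the path in which the bonds change, the electronic energy at B3LYP-D3(BJ)/def2-SVP in the gas phase stands at 26.3 kcal/mol above the minimum at the reactant end of the path; H1-H9 is 1.74 Å long (bond order 0.01), C9-H9 is 1.10 Å long (0.94), C2-O3 is 1.62 Å long (0.81), N1-H1 is 1.02 Å long (0.89).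

Where along the way does each bond turn over? For the heavy-atom bond, C2-O3 reaches half of its change at 36% of the stretch of the path in which the bonds change. For the methyl hydrogen, C9-H9 reaches half of its change at 62% of that stretch. On the sequence: the blind forecast that C9-H9 would change before C2-O3 along the path does not hold: along the path C9-H9 lags behind C2-O3. The hydrogen on nitrogen is the next to ask about, and along the path C9-H9 and N1-H1 change together.

Where is the top of the hill? The calculation finds that the transition state comes at 64% of the stretch of the path in which the bonds change. On its position: the blind forecast that the transition state would be central holds: judged by how far the bond changes have come, the transition state is central. On the shape of the path: the forecast that the path would run in two stages does not hold: the path runs in one stage.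

How high is the top? The path's own level gives a barrier in electronic energy above the minimum at the reactant end of the path at B3LYP-D3(BJ)/def2-SVP in the gas phase that comes to 79.6 kcal/mol. A single-point energy on the same geometries gives a barrier in electronic energy above the minimum at the reactant end of the path at ωB97M-V/def2-TZVP//B3LYP-D3(BJ)/def2-SVP in the gas phase that comes to 87.4 kcal/mol. On the height: the blind forecast of 68.0 kcal/mol for the barrier in electronic energy above the minimum at the reactant end of the path at B3LYP-D3(BJ)/def2-SVP in the gas phase came out 11.6 kcal/mol too low.

What is left is the product end, where the question is how the two hydrogens stand to each other and to the atoms they came from. 98% into the stretch of the path in which the bonds change, the electronic energy at B3LYP-D3(BJ)/def2-SVP in the gas phase stands at 62.5 kcal/mol above the minimum at the reactant end of the path; H1-H9 is 0.78 Å long (bond order 0.89), C9-H9 is 2.18 Å long (0.03), C2-O3 is 2.38 Å long (0.03), N1-H1 is 1.89 Å long (0.07).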